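How far can the median of a class stand in for one of its members? I want to work that through on one case, geometry first and energies afterwards.

The case is `[H]/N=C\[N+:3](N)=[C-:7]\[H].C#[CH:6]>>[H]/N=C\[N:3](N)[CH2:7][C:6]#C`. One reactant is `[H]/[C-:7]=[N+:3](N)/C=N\[H]`. As drawn, C7 carries a formal negative charge and a hydrogen, and it is double-bonded to N3, which carries the positive charge, an amino group and the carbon that bears the imine nitrogen. The other reactant is `C#[CH:6]`, with C6 as one of its two carbons and H6 on it. The product is `[H]/N=C\[N:3](N)[CH2:7][C:6]#C`. Reading across the arrow: C7-H6 forms, C7-C6 forms, and C6-H6 breaks. C7-N3 drops to a single bond, and the formal charges on both atoms are gone in the product. So C7 goes into the bond between C6 and H6 and ends up holding both atoms. C7, C6 and H6 make up a three-membered ring at the saddle point, and C7-N3 lies outside it.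

What makes this a member of a class, and over what are the class numbers counted?

The members of the class share this much: C7-H6 and C7-C6 form, C6-H6 breaks, and C7-N3 changes its bond order, from two reactant molecules, in the RGD1 data set, computed anew at B3LYP-D3(BJ)/def2-SVP. Nothing else is shared by rule. The numbers of the class are counted over 36 of the reactions of this class from the RGD1 data set that we have computed anew, each with a path of our own that joins its two ends.

Lengths now. How stretched is the breaking bond, and how close has the carbon partner come? For the class I note a median C7-C6 length of 2.30 Å at the transition states of the class, with a 10th-percentile C7-C6 length of 2.20 Å beside it. For the bond being given up there is a median C6-H6 length of 1.45 Å.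

What does the card then say for this one reaction? For the new bond to hydrogen, the class card's estimate of 1.22 Å for C7-H6 at the transition state, made without this reaction, came out 0.02 Å too short. For the new bond between the carbons, the class card's estimate of 2.30 Å for C7-C6 at the transition state, made without this reaction, came out 0.04 Å too long. For the breaking bond, the class card's estimate of 1.45 Å for C6-H6 at the transition state, made without this reaction, came out exactly right. The optimised saddle point itself has C7-H6 at 1.24 Å and C7-C6 at 2.26 Å and C6-H6 at 1.45 Å at the transition state.

Lengths of different kinds of bond are awkward to set side by side, so how far has each bond come in bond-order terms? Note to self on definitions: bond orders are Wiberg bond orders in the IAO basis, at B3LYP-D3(BJ)/def2-SVP. On that scale, C7-H6 is further along than C7-C6 at the transition state, and C6-H6 is further along than C7-C6 at the transition state. For the two bonds to hydrogen, C7-H6 and C6-H6 are about equally far along at the transition state. As for where the saddle point lies along the path, this is a central transition state.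

Now the energies. Convention, stated once: unless something else is named, an energy here is an electronic energy at ωB97M-V/def2-TZVP on geometries from B3LYP-D3(BJ)/def2-SVP in the gas phase, and a barrier is counted from the complex of the two partners.

The anchor is a median barrier of the class of 29.7 kcal/mol in electronic energy above the complex of the two partners. Toward the upper end of the spread stands a 90th-percentile barrier of the class of 39.7 kcal/mol. On the thermodynamic side the class has a median reaction energy of the class of -51.1 kcal/mol in electronic energy.

How does the card do for this case when this case is kept out of the count? Here the class card's estimate of 29.8 kcal/mol for the barrier in electronic energy above the complex of the two partners at ωB97M-V/def2-TZVP//B3LYP-D3(BJ)/def2-SVP in the gas phase, made without this reaction, came out 3.9 kcal/mol too high. How reliable is such a number across the set? The leave-one-out test gives a mean absolute error of 5.3 kcal/mol for the card's own estimate of the barrier in electronic energy (the median of the other members), each member left out in turn.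

Last, what DFT finds for this reaction itself. The climb comes out as a 25.9 kcal/mol barrier in electronic energy above the complex of the two partners at ωB97M-V/def2-TZVP//B3LYP-D3(BJ)/def2-SVP in the gas phase. From one end of the path to the other there is a reaction energy of -58.1 kcal/mol in electronic energy between the minima at the two ends of the path at ωB97M-V/def2-TZVP//B3LYP-D3(BJ)/def2-SVP in the gas phase.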